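`CC(=O)N(C)[c:3]1[n:5][n:1][cH:6][n:9][n:11]1.[CH:4]#[CH:10]`

On a scheme like this I look first at what hangs on the carbons that have to react. C3 carries an amide nitrogen, which in turn bears a methyl and an acetyl group, while C6 carries a hydrogen. Each of these two carbons sits in a six-membered ring with four nitrogens: N5 and N11 flank C3, and N1 and N9 flank C6. The partner is plain acetylene, with one hydrogen on each of C4 and C10, so neither end of it has a substituent to tell it apart.

The step as drawn is `CC(=O)N(C)[c:3]1[n:5][n:1][cH:6][n:9][n:11]1.[CH:4]#[CH:10]>>CC(=O)N(C)[C@:3]12[N:5]=[N:1][C@H:6]([N:9]=[N:11]1)[CH:10]=[CH:4]2`.

The step drawn here, read from left to right, is a Diels-Alder reaction of an azine with an alkyne.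

Two bonds form, C3-C4 and C6-C10, and C3 and C6 end up as bridgeheads joined by three two-atom bridges. In the drawn product, N5-N1 and N11-N9 are double bonds, C3-N5, C3-N11, N1-C6 and N9-C6 are single bonds, and C4-C10 has gone from a triple to a double bond.

For a chemist planning this step, the open questions are simple. How high is the barrier? How far does that number differ from one level of theory to another? How much energy does the step release?

The saddle point and the minima on both sides were optimised at B3LYP-D3(BJ)/def2-SVP. The values at M06-2X/def2-TZVP and ωB97M-V/def2-TZVP are single points on those geometries. Energies are given in electronic energy at B3LYP-D3(BJ)/def2-SVP in the gas phase and a barrier is counted from the separated molecules, unless something else is named.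

The shifts come first. With B3LYP-D3(BJ)/def2-SVP as the reference, M06-2X/def2-TZVP//B3LYP-D3(BJ)/def2-SVP gives a barrier, counted from the separated molecules, that is 3.2 kcal/mol higher, in electronic energy in the gas phase. Then the second single-point level: with B3LYP-D3(BJ)/def2-SVP as the reference, ωB97M-V/def2-TZVP//B3LYP-D3(BJ)/def2-SVP gives a barrier, counted from the separated molecules, that is 3.3 kcal/mol higher, in electronic energy in the gas phase.

Now for the barriers themselves, the figures a planner wants to see. As computed, the barrier in electronic energy above the separated molecules in the gas phase, always with the saddle point and the minima on both sides as optimised at B3LYP-D3(BJ)/def2-SVP, comes to 14.5 kcal/mol at B3LYP-D3(BJ)/def2-SVP, 17.7 kcal/mol at M06-2X/def2-TZVP and 17.8 kcal/mol at ωB97M-V/def2-TZVP.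

The other end of the path is the bridged product. The calculation assigns the step a reaction energy of -35.6 kcal/mol at B3LYP-D3(BJ)/def2-SVP in the gas phase, in electronic energy, between the separate, relaxed molecules of the two sides. For the same pair of molecules and the same product, there is a reaction energy of -33.5 kcal/mol at M06-2X/def2-TZVP//B3LYP-D3(BJ)/def2-SVP in the gas phase, in electronic energy, between the separate, relaxed molecules of the two sides. The third computed value for this step is a reaction energy of -36.2 kcal/mol at ωB97M-V/def2-TZVP//B3LYP-D3(BJ)/def2-SVP in the gas phase, in electronic energy, between the separate, relaxed molecules of the two sides.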